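I start with what is drawn. The diene is `[CH2:3]=[CH:4][C:6](=[CH2:8])F`. Its ends are C3 and C8, both methylene carbons. The fluorine sits on C6, next to C8. C4 bears only hydrogen. The partner is `C/[CH:1]=[CH:9]/C=O`. Its double bond is C1-C9. C1 carries a methyl group and C9 carries the aldehyde group.

Now the bonds. C3-C1 forms. C8-C9 forms. C4-C6 rises to a double bond. C3-C4 drops to a single bond, C6-C8 drops to a single bond and C1-C9 drops to a single bond. The product is `C[C@@H]1CC=C(F)C[C@H]1C=O`, a cyclohexene. At the saddle point the reacting atoms make a ring of six, exo, with the aldehyde carbonyl group s-cis to the C1-C9 double bond.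

How high is the climb? The forecaster reasoned that the aldehyde group should make the alkene a reasonable partner. It thought that the methyl group on C1 would work against this as a weak donor standing where C3 must approach. The forecaster judged that the fluorine would neither help nor hurt the diene strongly. It expected the exo, s-cis arrangement to add some cost. The barrier should then lie somewhat above that of the simplest such cycloaddition.

What of the energy released? The forecaster reasoned that trading two pi bonds for two sigma bonds should pay strongly. It expected the methyl group to take a small part of that back, and it thought that the fluorine would add nothing special.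

I fix my convention: the level is ωB97M-V/def2-TZVP//B3LYP-D3(BJ)/def2-SVP in the gas phase and the energies are given in electronic energy, unless something else is named; a barrier is counted from the separated molecules. The saddle point stands as a 21.2 kcal/mol barrier in electronic energy above the separated molecules at ωB97M-V/def2-TZVP//B3LYP-D3(BJ)/def2-SVP in the gas phase. On the climb, the blind forecast of 23.0 kcal/mol for the barrier in electronic energy above the separated molecules at ωB97M-V/def2-TZVP//B3LYP-D3(BJ)/def2-SVP in the gas phase was 1.8 kcal/mol too high, which counts as a hit. The product side gives a reaction energy in electronic energy between the separate, relaxed molecules of the two sides at ωB97M-V/def2-TZVP//B3LYP-D3(BJ)/def2-SVP in the gas phase that comes to -42.4 kcal/mol. The blind forecast of -37.0 kcal/mol for the reaction energy in electronic energy between the separate, relaxed molecules of the two sides at ωB97M-V/def2-TZVP//B3LYP-D3(BJ)/def2-SVP in the gas phase was 5.4 kcal/mol too high.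

I keep the geometries and change the level. Side by side, the barrier in electronic energy above the separated molecules in the gas phase, always with the saddle point and the minima on both sides as optimised at B3LYP-D3(BJ)/def2-SVP, comes to 14.3 kcal/mol at B3LYP-D3(BJ)/def2-SVP, 18.3 kcal/mol at B3LYP-D3(BJ)/def2-TZVP, 20.0 kcal/mol at M06-2X/def2-TZVP, 21.4 kcal/mol at ωB97X-D/def2-TZVP and 21.2 kcal/mol at ωB97M-V/def2-TZVP. I take the shifts one at a time. With the same functional, going from B3LYP-D3(BJ)/def2-SVP to B3LYP-D3(BJ)/def2-TZVP//B3LYP-D3(BJ)/def2-SVP, in electronic energy in the gas phase, raises the barrier, counted from the separated molecules, by 4.0 kcal/mol. Next, going from B3LYP-D3(BJ)/def2-SVP to M06-2X/def2-TZVP//B3LYP-D3(BJ)/def2-SVP, in electronic energy in the gas phase, raises the barrier, counted from the separated molecules, by 5.8 kcal/mol. Finally, going from B3LYP-D3(BJ)/def2-SVP to ωB97X-D/def2-TZVP//B3LYP-D3(BJ)/def2-SVP, in electronic energy in the gas phase, raises the barrier, counted from the separated molecules, by 7.2 kcal/mol.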